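`c1cc(/[CH:4]=[CH:5]\[CH2:7][O:9][C:1]#[N:3])ccn1`

What happens to this cyanate when it rearranges, and how high is the climb along the way?

Let us start with what is drawn, one atom at a time. A pyridyl ring sits on C4, and C4 is double-bonded to C5. C5 is joined to the methylene carbon C7, C7 carries O9, and O9 carries the cyano group made of C1 and N3. Here is the whole reaction: `c1cc(/[CH:4]=[CH:5]\[CH2:7][O:9][C:1]#[N:3])ccn1>>c1cc([C@@H:4]([N:3]=[C:1]=[O:9])[CH:5]=[CH2:7])ccn1`. On the right-hand side, C4 still holds the pyridyl ring but now carries N3 as well, and C1 stands between N3 and O9. The drawing fixes the main changes: N3-C4 forms and O9-C7 breaks, while C7-C5 and C1-O9 rise to double bonds, C5-C4 drops to a single bond and C1-N3 drops from a triple to a double bond. The reacting atoms form a ring of six atoms at the transition state.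

As drawn, from left to right, this step is a [3,3]-sigmatropic rearrangement of an allylic cyanate or thiocyanate to an isocyanate or isothiocyanate.

Before any numbers, consider what a forecaster made of these structures. One would expect a single stage from them, with one transition state and no intermediate. The forecaster reasoned that the pyridyl ring would stabilize positive character at C4 as the ring of six atoms loosens. It expected O9-C7 to change before N3-C4, with partial allyl-cation character over C4, C5 and C7 and partial anion character on the cyanate fragment. The forecaster pictured the transition state as central on the path. The forecaster reasoned that the lost conjugation of pyridyl ring and alkene would raise the barrier above the case without the ring.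

Now we can walk along the path from the reactant end. Energies are given in electronic energy at B3LYP-D3(BJ)/def2-SVP in the gas phase and a barrier is counted from the minimum at the reactant end of the path, unless something else is named. By bond order is meant the Wiberg bond order in the IAO basis, by charge the IAO charge.

Where does the transition state lie? The transition state lies at 30% of the stretch of the path in which the bonds change. Keep your eye on N3-C4 and O9-C7 there: 30% of the way along the stretch of the path in which the bonds change, the electronic energy at B3LYP-D3(BJ)/def2-SVP in the gas phase lies 15.4 kcal/mol above the minimum at the reactant end of the path; N3-C4 measures 2.51 Å (bond order 0.15), O9-C7 measures 2.04 Å (0.34).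

How high is that climb? The calculation gives a 20.1 kcal/mol barrier above the minimum at the reactant end of the path, in electronic energy at ωB97M-V/def2-TZVP//B3LYP-D3(BJ)/def2-SVP in the gas phase. Beside it stands a 15.4 kcal/mol barrier above the minimum at the reactant end of the path, in electronic energy at B3LYP-D3(BJ)/def2-SVP in the gas phase. The blind forecast of 21.0 kcal/mol for the barrier in electronic energy above the minimum at the reactant end of the path at B3LYP-D3(BJ)/def2-SVP in the gas phase lies 5.6 kcal/mol over the calculated value.

Do the two drawn bonds change together or one after the other? The blind forecast that O9-C7 would change before N3-C4 along the path holds: along the path O9-C7 changes before N3-C4. In detail, O9-C7 reaches half of its change at 24% of the stretch of the path in which the bonds change, and N3-C4 reaches half of its change at 63% of that stretch.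

Turning to the place of the saddle point, the blind forecast that the transition state would be central does not hold: early or late is judged here by the bond orders: on average the two forming and breaking bonds have come 38% of their way at the transition state (early under 40%, late over 60%), which makes it early; the place on the way, in per cent of the stretch, is a second measure. The blind forecast that the path would run in one stage holds: the path has a single stage.

Now look again at N3-C4 and O9-C7: 100% of the way along the stretch of the path in which the bonds change, the electronic energy at B3LYP-D3(BJ)/def2-SVP in the gas phase lies 15.3 kcal/mol below the minimum at the reactant end of the path; N3-C4 measures 1.51 Å (bond order 0.89), O9-C7 measures 2.86 Å (0.01). From the point at 100% of that stretch the energy has 12.4 kcal/mol yet to fall to the minimum at the product end of the path. The step has a -27.7 kcal/mol reaction energy between the minima at the two ends of the path, in electronic energy at B3LYP-D3(BJ)/def2-SVP in the gas phase.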